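`C=C/C=C/[c:2]1o[cH:5][cH:3][cH:4]1.FC[CH:9]=[O:8]`

A ring of six reacting atoms, C2, C4, C3, C5, O8 and C9, stands at the saddle point of the step `C=C/C=C/[c:2]1o[cH:5][cH:3][cH:4]1.FC[CH:9]=[O:8]>>C=C/C=C/[C@:2]12O[C@H:5]([CH:3]=[CH:4]1)[O:8][C@@H:9]2CF`. As drawn, from left to right, this step is a hetero-Diels-Alder reaction of a diene with a heterodienophile. The diene is `C=C/C=C/c1ccco1`, and the heterodienophile is `O=CCF`. The transition state is endo.

In the drawn diene, C2 and C5 are the two ring carbons bonded to the ring oxygen, and the chain with its two double bonds stands on C2. In the partner, C9 and O8 make up the carbonyl group, and C9 carries the fluoromethyl group. C2-C9 and C5-O8 are the new bonds. C2-C4 drops to a single bond, C3-C5 drops to a single bond, and C9-O8 drops to a single bond, while C4-C3 rises to a double bond. The product is `C=C/C=C/[C@:2]12[CH:4]=[CH:3][C@H:5]([O:8][C@@H:9]1CF)O2`, in which the ring oxygen stays bonded to both C2 and C5 and the chain stays on C2.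

The saddle point and the minima on both sides were optimised at B3LYP-D3(BJ)/def2-SVP, and every other level here is a single point on those geometries. What barrier does each level give for this one saddle point? What reaction energy belongs to each level? And how far does each barrier stand from the value at the geometry's own level?

Unless the sentence names something else, read every energy as electronic energy at B3LYP-D3(BJ)/def2-SVP in the gas phase and every barrier as measured from the separated molecules. The geometry's own level yields a barrier that comes to 22.7 kcal/mol above the separated molecules, in electronic energy at B3LYP-D3(BJ)/def2-SVP in the gas phase. The first single point gives a barrier that comes to 19.9 kcal/mol above the separated molecules, in electronic energy at M06-2X/6-31G(d)//B3LYP-D3(BJ)/def2-SVP in the gas phase. With a change of basis set, the second gives a barrier that comes to 22.4 kcal/mol above the separated molecules, in electronic energy at M06-2X/6-311+G(d,p)//B3LYP-D3(BJ)/def2-SVP in the gas phase. The third single point gives a barrier that comes to 21.9 kcal/mol above the separated molecules, in electronic energy at PBE0-D3(BJ)/def2-TZVP//B3LYP-D3(BJ)/def2-SVP in the gas phase. The fourth brings a barrier that comes to 22.6 kcal/mol above the separated molecules, in electronic energy at ωB97X-D/def2-SVP//B3LYP-D3(BJ)/def2-SVP in the gas phase. The fifth single point returns a barrier that comes to 26.5 kcal/mol above the separated molecules, in electronic energy at ωB97X-D/def2-TZVP//B3LYP-D3(BJ)/def2-SVP in the gas phase.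

Now the reaction energies, level by level in the same sequence. The two sides of the step are separated by an 8.7 kcal/mol reaction energy between the separate, relaxed molecules of the two sides, in electronic energy at B3LYP-D3(BJ)/def2-SVP in the gas phase. The first single point gives a 0.4 kcal/mol reaction energy between the separate, relaxed molecules of the two sides, in electronic energy at M06-2X/6-31G(d)//B3LYP-D3(BJ)/def2-SVP in the gas phase. The second gives a 3.8 kcal/mol reaction energy between the separate, relaxed molecules of the two sides, in electronic energy at M06-2X/6-311+G(d,p)//B3LYP-D3(BJ)/def2-SVP in the gas phase. The third brings a 4.7 kcal/mol reaction energy between the separate, relaxed molecules of the two sides, in electronic energy at PBE0-D3(BJ)/def2-TZVP//B3LYP-D3(BJ)/def2-SVP in the gas phase. The fourth brings a 3.2 kcal/mol reaction energy between the separate, relaxed molecules of the two sides, in electronic energy at ωB97X-D/def2-SVP//B3LYP-D3(BJ)/def2-SVP in the gas phase. The fifth returns a 7.7 kcal/mol reaction energy between the separate, relaxed molecules of the two sides, in electronic energy at ωB97X-D/def2-TZVP//B3LYP-D3(BJ)/def2-SVP in the gas phase.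

There remain the shifts of the barrier against the geometry's own level, single point by single point. From B3LYP-D3(BJ)/def2-SVP to M06-2X/6-31G(d)//B3LYP-D3(BJ)/def2-SVP the barrier, counted from the separated molecules, falls by 2.8 kcal/mol; both barriers are in electronic energy in the gas phase. From B3LYP-D3(BJ)/def2-SVP to M06-2X/6-311+G(d,p)//B3LYP-D3(BJ)/def2-SVP the barrier, counted from the separated molecules, moves by 0.3 kcal/mol: the two values count as about the same; both barriers are in electronic energy in the gas phase. From B3LYP-D3(BJ)/def2-SVP to PBE0-D3(BJ)/def2-TZVP//B3LYP-D3(BJ)/def2-SVP the barrier, counted from the separated molecules, moves by 0.8 kcal/mol: the two values count as about the same; both barriers are in electronic energy in the gas phase. From B3LYP-D3(BJ)/def2-SVP to ωB97X-D/def2-SVP//B3LYP-D3(BJ)/def2-SVP the barrier, counted from the separated molecules, moves by 0.1 kcal/mol: the two values count as about the same; both barriers are in electronic energy in the gas phase. From B3LYP-D3(BJ)/def2-SVP to ωB97X-D/def2-TZVP//B3LYP-D3(BJ)/def2-SVP the barrier, counted from the separated molecules, rises by 3.8 kcal/mol; both barriers are in electronic energy in the gas phase.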